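On seeing `CC=O` and `CC(C)CN`, the forecaster thought of a group transfer around a ring of reacting atoms. The labelled reaction is `C[CH:1]=[O:9].C[CH:5](C)[CH2:6][NH2:3]>>[NH:3]=[CH2:6].C[CH:1]([OH:9])[CH:5](C)C`. Read off the drawn structures, the amine gives up H3 from N3 and the bond C5-C6 breaks, while the aldehyde takes up both pieces: C1-C5 forms and O9-H3 forms. The products are `[CH2:6]=[NH:3]` and `C[CH:5](C)[CH:1](C)[OH:9]`. In the aldehyde C1-O9 drops to a single bond, and in the amine fragment C6-N3 rises to a double bond. The atoms C1, O9, H3, N3, C6 and C5 make up the ring of six at the transition state.

The forecaster reasoned that C5 is a saturated carbon with no pi system beside it to assist the transfer. It reasoned that this carbon would have to exchange one sigma bond for another at a centre close to five-coordinate, and that such an exchange should be very costly. The forecaster argued that relatives with an allyl group as the migrating unit would set a baseline, and that the saturated case should lie a long distance above it. The forecaster assumed that the gas phase would offer nothing to stabilise separated charge, and it expected attraction between the two partners to take a small amount off the barrier.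

On geometry, the forecaster expected C5-C6 to be strongly stretched, because in the forecaster's view the alkyl carbon would have to detach in large part before bonding to C1. The hydrogen was the item the forecaster judged more uncertain. It reasoned that a heterolytic break of C5-C6 would leave the nitrogen fragment acidic and the oxygen basic, so that H3 should be well advanced toward O9. The forecaster concluded that a stretched carbon-carbon bond and an advanced hydrogen transfer should amount to a late transition state.

The RGD1 data set reports no path followed from this saddle point at a DFT level; it assigned the saddle point to this reaction with a trained classifier. The saddle point and the energies are the set's: electronic energies at B3LYP-D3/TZVP in the gas phase, each side as the set optimised it, each molecule on its own. Ours, at B3LYP-D3(BJ)/def2-SVP on the set's geometries, are the bond orders (Wiberg, IAO basis) and the IAO charges.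

The heavy-atom exchange at C5 is the natural place to begin. The optimised saddle point has C5-C6 at 2.56 Å at the transition state, and the forecast of 2.20 Å for C5-C6 came out 0.36 Å too short. The partner bond at the same carbon appears as C1-C5 at 2.21 Å, with a bond order of 0.46 for C1-C5. In terms of bond order, C5-C6 has made 74% of its change in bond order, and C1-C5 has made 49% of its change in bond order.

The hydrogen comes next. The calculation places O9-H3 at 1.39 Å; the forecast of 1.25 Å for O9-H3 came out 0.14 Å too short, which counts as a hit. On the nitrogen side the structure shows H3-N3 at 1.11 Å. Expressed as shares, O9-H3 has made 30% of its change in bond order, and H3-N3 has made 33% of its change in bond order. By these shares, H3 is less advanced toward O9 than the forecaster expected. Set against the carbon exchange, at the transition state, C5-C6 is further along than O9-H3, and at the transition state, C1-C5 is further along than H3-N3. The two bonds that only change their order stand at a bond order of 1.61 for C6-N3 at the transition state and a bond order of 1.41 for C1-O9.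

What remains for the geometry is the overall position of the saddle point between the two sides. Over the ring, on average the four forming and breaking bonds stand at 46% of their change in bond order, and the spread among them is expressed by a synchronicity of 0.79 at the transition state. As to where that leaves the structure, the blind forecast that the transition state would be late does not hold: the transition state is central.

The energies close the account. Between the two sides the data set has an 11.0 kcal/mol reaction energy. For the back reaction it has a 59.2 kcal/mol reverse barrier above the separate products. In the forward direction the saddle point corresponds to a 70.2 kcal/mol barrier above the separate reactants; the blind forecast of 75.0 kcal/mol for the barrier came out 4.8 kcal/mol too high.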